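Question: what happens in the step `C=C[N:3]([CH3:8])[CH2:6][N:4](N)N>>C=C[N:3]=[CH2:6].N[N:4](N)[CH3:8]`, and how high is its barrier at each of the levels applied to it?

Answer. Three bonds have to be dealt with as drawn. C8-N4 forms. C8-N3 breaks. N4-C6 breaks. In the same step C6-N3 rises to a double bond. Read from the reactant `C=C[N:3]([CH3:8])[CH2:6][N:4](N)N`, the methyl carbon C8 sits on N3, and N3 is linked through the methylene carbon C6 to N4, the nitrogen that carries two amino groups. The methyl group passes from N3 to N4 while the link from C6 to N4 is given up. What remains of the vinyl-bearing part is `C=C[N:3]=[CH2:6]`, and the methyl group ends up in `N[N:4](N)[CH3:8]`. At the saddle point the reacting atoms N3, C8, N4 and C6 form a ring of four atoms.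

How high is the barrier for such an exchange, and how does the number depend on the level that is asked? A convention comes before any energy: the level is B3LYP-D3(BJ)/def2-SVP in the gas phase and the energies are given in electronic energy, unless something else is named; a barrier is counted from the minimum at the reactant end of the path. The saddle point and the minima on both sides were optimised at that level, and every other level is a single point on those structures. For the geometry's own level the calculation finds an 82.6 kcal/mol barrier in electronic energy above the minimum at the reactant end of the path at B3LYP-D3(BJ)/def2-SVP in the gas phase. The two ends of the path are separated by a reaction energy of 19.9 kcal/mol in electronic energy between the minima at the two ends of the path at B3LYP-D3(BJ)/def2-SVP in the gas phase.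

What do the other two levels give? Next in turn is an 87.4 kcal/mol barrier in electronic energy above the minimum at the reactant end of the path at M06-2X/def2-TZVP//B3LYP-D3(BJ)/def2-SVP in the gas phase. As for the shift, set against B3LYP-D3(BJ)/def2-SVP, M06-2X/def2-TZVP//B3LYP-D3(BJ)/def2-SVP raises the barrier, counted from the minimum at the reactant end of the path, by 4.8 kcal/mol, both in electronic energy in the gas phase. With it comes a reaction energy of 20.1 kcal/mol in electronic energy between the minima at the two ends of the path at M06-2X/def2-TZVP//B3LYP-D3(BJ)/def2-SVP in the gas phase. The remaining level yields an 85.6 kcal/mol barrier in electronic energy above the minimum at the reactant end of the path at ωB97M-V/def2-TZVP//B3LYP-D3(BJ)/def2-SVP in the gas phase. Here set against B3LYP-D3(BJ)/def2-SVP, ωB97M-V/def2-TZVP//B3LYP-D3(BJ)/def2-SVP raises the barrier, counted from the minimum at the reactant end of the path, by 3.0 kcal/mol, both in electronic energy in the gas phase. The energy balance of the step is then a reaction energy of 19.2 kcal/mol in electronic energy between the minima at the two ends of the path at ωB97M-V/def2-TZVP//B3LYP-D3(BJ)/def2-SVP in the gas phase.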